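Exam question: in the step `C[C:5](C)(C)[O:4][CH2:9][NH:8]N>>C[C:5](C)(C)[NH:8]N.[O:4]=[CH2:9]`, where C5-N8 forms, C5-O4 breaks and C9-N8 breaks, how far apart do the barriers at two levels of theory lie, does this step go with its class, and what is to be allowed for on a next step of that class?

This step is classed by the bonds that change in it: a carbon-nitrogen bond forms, a carbon-nitrogen bond breaks, a carbon-oxygen bond breaks and a carbon-oxygen single bond becomes a double bond; the other members are steps that start from one molecule, taken from two public data sets and computed anew, that share this pattern. For the class it counts which bonds change and which of them share an atom, nothing else in the molecule; no member has more than 10 non-hydrogen atoms.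

The reactant `C[C:5](C)(C)[O:4][CH2:9][NH:8]N` is an open chain. Its O4 links two carbons: C5, a quaternary carbon with three methyl groups, and C9, a methylene carbon. C9 is also bonded to N8, which bears one hydrogen and an amino nitrogen with two hydrogens of its own. The chain reads C5, O4, C9, N8 and ends in that amino group. C9-O4 rises to a double bond. At the saddle point the reacting atoms C5, O4, C9 and N8 form a ring of four atoms. Two molecules come out of the step. One is tert-butylhydrazine, `C[C:5](C)(C)[NH:8]N`, whose N8 now bears the tert-butyl group through C5 in place of C9. The other is formaldehyde, `[CH2:9]=[O:4]`, whose C9 now bears its two hydrogens and O4 alone, with O4 a terminal oxygen.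

Barriers from the minimum at the reactant end of the path, in electronic energy, in the gas phase, on geometries optimised at B3LYP-D3(BJ)/def2-SVP. 64.2 kcal/mol at B3LYP-D3(BJ)/def2-SVP, 71.0 kcal/mol at ωB97M-V/def2-TZVP: this step's barrier moves by +6.8 kcal/mol between the two. The 128 steps of its class computed alike show +1.0 kcal/mol in the median for that change, eight of ten between -1.4 kcal/mol and +4.9 kcal/mol: this step lies over the upper end of that span. Here the allowance outweighs the class's median move, +1.0 kcal/mol; for a next step computed alike expect the barrier at ωB97M-V/def2-TZVP within 3.9 kcal/mol of its barrier at B3LYP-D3(BJ)/def2-SVP plus the class's median: of the steps counted, eight of ten or more bear that out. Taken as it is, this step's barrier at B3LYP-D3(BJ)/def2-SVP misses the one at ωB97M-V/def2-TZVP by 6.8 kcal/mol; with the median added the sum reads 65.2 kcal/mol and misses by 5.8 kcal/mol: outside the allowance. This step is one of the 128 steps counted.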